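The 3-cyanophenyl member: `N#Cc1cccc(/[C:8](=[CH:2]/[CH:3]=[CH2:4])[CH:7]=[CH2:1])c1>>N#Cc1cccc([C:8]2=[CH:7][CH2:1][CH2:4][CH:3]=[CH:2]2)c1`

The trimethoxysilyl member: `CO[Si](OC)(OC)/[C:8](=[CH:2]/[CH:3]=[CH2:4])[CH:7]=[CH2:1]>>CO[Si](OC)(OC)[C:8]1=[CH:7][CH2:1][CH2:4][CH:3]=[CH:2]1`

The two reactions shown share their class: either one, taken from left to right as drawn, is a 6 pi electrocyclic ring closure.

One thing differs between the two structures: the group on C8, a 3-cyanophenyl group in the 3-cyanophenyl member and a trimethoxysilyl group in the trimethoxysilyl member. The bond changes are common to both members. Left-hand side: an open chain of six carbons, running C1, C7, C8, C2, C3, C4, with three double bonds. Right-hand side: a six-membered ring with two double bonds in it. The chain ends are joined, so C4-C1 is the one new bond. C7-C1, C2-C8 and C4-C3 each drop to a single bond. C3-C2 and C8-C7 each rise to a double bond. No atom leaves either molecule, and no bond is cut outright.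

Now the position of the group. C8 is itself an atom whose bonds change, so the group sits directly on such an atom, on both sides of the arrow. C8 is no end of the new bond. In the 3-cyanophenyl member a benzene ring carbon is bonded to C8, and the cyano group is further off, at the meta position of that ring. In the trimethoxysilyl member silicon is bonded to C8, and the three methoxy groups are further off, on silicon.

Neither the kind of energy nor the medium changes: each number is an electronic reaction energy in the gas phase; the same structures, those optimised at B3LYP-D3(BJ)/def2-SVP, are used at both levels; one definition serves both members: right-hand side less left-hand side, taken between the reactant and the product, each at its lowest located minimum; a difference of 1.0 kcal/mol or less is too close to call; above that, the lower reaction energy is the more negative or less positive one.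

For the reaction energy at B3LYP-D3(BJ)/def2-SVP the calculation returns -18.8 kcal/mol for the 3-cyanophenyl member and -17.0 kcal/mol for the trimethoxysilyl member; the 3-cyanophenyl member's reaction energy is the lower of the two, by 1.8 kcal/mol.

The 3-cyanophenyl member has a reaction energy of -15.5 kcal/mol at B3LYP-D3(BJ)/def2-TZVP, the trimethoxysilyl member one of -14.6 kcal/mol, 0.9 kcal/mol from each other: no lower member is named.

The difference, the trimethoxysilyl member's reaction energy less the 3-cyanophenyl member's, is what a formal exchange would cost or give: the trimethoxysilyl member's reaction forwards together with the 3-cyanophenyl member's backwards.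

As the level changes, the 3-cyanophenyl member's reaction energy shifts by +3.3 kcal/mol, the trimethoxysilyl member's by +2.4 kcal/mol: the difference goes from +1.8 kcal/mol to +0.9 kcal/mol, a change of 0.9 kcal/mol.

The count for this class covers 146 pairs built from 97 reactions: a pair's difference changes by a median of 0.4 kcal/mol, against 3.2 kcal/mol for a reaction energy alone, both as sizes; in eight pairs out of ten the change is 0.7 kcal/mol or less; for the 101 pairs that can be ranked at B3LYP-D3(BJ)/def2-SVP, the ranking at B3LYP-D3(BJ)/def2-TZVP is the same in 77, reversed in none and too close to call in 24; the pairs counted for the class include this pair.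

On a further pair from this class, estimate the difference at B3LYP-D3(BJ)/def2-TZVP by the one at B3LYP-D3(BJ)/def2-SVP; eight times out of ten the two lie within 0.7 kcal/mol; the lower member stays the lower in 77 of 101 pairs that can be ranked; single reaction energies are shifted at least twice as much, 3.2 kcal/mol against 0.4 kcal/mol in the median; whether either level is right in itself, these counts do not say.

Carried over unchanged, this pair's difference would be off by 0.9 kcal/mol, outside the 0.7 kcal/mol allowed; at B3LYP-D3(BJ)/def2-SVP the lower reaction energy belongs to the 3-cyanophenyl member; at B3LYP-D3(BJ)/def2-TZVP the call is too close.

How often such an estimate holds was counted on some computed cases of the class; for further cases it may hold less often.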